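Start with what sits at the reacting atoms in the step as drawn: `[CH2:1]=[S+:8][O-:2].c1cncc([C:7]#[CH:4])c1>>c1cncc([C:7]2=[CH:4][O:2][S:8][CH2:1]2)c1`. The step drawn here, read from left to right, is a 1,3-dipolar cycloaddition of a sulfine (a thiocarbonyl oxide) to an alkyne. What is the sulfine here, `[CH2:1]=[S+:8][O-:2]`? It carries hydrogens alone on its carbon: C1 is a methylene end, double-bonded to S8, and O2 is bonded to S8. S8 bears the positive formal charge and O2 the negative one. And the alkyne, `[CH:4]#[C:7]c1cccnc1`? It is a terminal alkyne: C4 bears one hydrogen, and C7 bears a pyridine ring, attached through a ring carbon meta to the ring nitrogen. Which bonds form? C1-C7 forms, joining the methylene end to the ring-bearing alkyne carbon, and O2-C4 forms, joining the oxygen to the alkyne carbon with the hydrogen. What becomes of the multiple bonds? C1-S8 drops to a single bond, and the triple bond C7-C4 becomes a double bond. In the product, `[CH:4]1=[C:7](c2cccnc2)[CH2:1][S:8][O:2]1`, C1, S8, O2, C4 and C7 make up a five-membered ring, and S8 and O2 are neutral as drawn. Every barrier here is an electronic energy at B3LYP-D3(BJ)/def2-SVP; a solvent model enters by single points alone, on the geometries optimised in the gas phase; every barrier is taken from the separated molecules. For this step the calculation gives a barrier of 13.5 kcal/mol in the gas phase and of 16.3 kcal/mol in a conductor-like polarizable continuum model of acetonitrile: the change of medium shifts the barrier by +2.8 kcal/mol. Looking at all 695 counted steps of this class, the median of the shifts is +3.1 kcal/mol, and +1.5 kcal/mol to +4.2 kcal/mol is the span of eight in ten; this step is one of the counted; it lies within that span. With a further step of the class in view, the estimate of the barrier in the conductor-like model of acetonitrile is the value in the gas phase plus 3.1 kcal/mol; that estimate has a margin of 1.6 kcal/mol, the farthest that the span runs from its median; the margin takes up the spread of the shift: how near a continuum model comes to a real solvent is another matter; the margin of this class is larger than half of its median shift (1.6 kcal/mol against 3.1 kcal/mol): in eight of ten counted steps the barrier shifts the same way, by +1.5 kcal/mol at one end and +4.2 kcal/mol at the other. Carried out on this step, the rule gives 13.5 kcal/mol plus 3.1 kcal/mol, that is 16.6 kcal/mol; computed in the conductor-like model of acetonitrile, the barrier is 16.3 kcal/mol, and that leaves 0.3 kcal/mol, inside the margin; without the 3.1 kcal/mol of the rule the gap is 2.8 kcal/mol. Oxidised sulfur needs a larger basis than def2-SVP. B3LYP-D3(BJ)/def2-SVP puts this step's gas-phase barrier too low: on the same geometries ωB97M-V/def2-TZVP gives 23.9 kcal/mol.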